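In `N#CC[C:9]([CH:4]=[CH2:6])=[N+:3]=[N-:1]>>N#CC[C:9]1=[CH:4][CH2:6][N:1]=[N:3]1`, no bond has to be broken outright, and one bond has to be made, C6-N1. As drawn, from left to right, this step is a 1,5-electrocyclisation of a vinyldiazo compound to a 3H-pyrazole. The left side is an open-chain molecule, neutral overall, with a diazo unit drawn with a positive formal charge on the inner nitrogen N3 and a negative formal charge on the terminal nitrogen N1. This unit stands on C9, which also carries a vinyl group and a cyanomethyl group. In the vinyl group, C4 is the inner carbon with one hydrogen, and C6 is the terminal methylene carbon. The new bond C6-N1 links the terminal carbon of the vinyl group to the terminal nitrogen of the diazo unit. The right side is a ring of five atoms with no formal charges. In the product, C6-C4 drops to a single bond and C4-C9 rises to a double bond. The carbon-nitrogen bond at the former diazo carbon is drawn double on the left and single on the right. Energies, geometries and harmonic frequencies alike come from B3LYP-D3(BJ)/def2-SVP, gas phase; throughout this class one molecule becomes another; both reaction energies are taken between the reactant and the product, each at its lowest located minimum, the reactant side's energy being taken off the product side's; free energies are for ideal gases at 298.15 K, each species at 1 atm. In electronic energy the reaction energy is -9.1 kcal/mol, in free energy -7.2 kcal/mol: this step's correction comes to +1.9 kcal/mol. The entropy term alone comes to +1.7 kcal/mol: as many molecules leave as entered, and what changes is mostly vibration; beside the entropy term stands +0.2 kcal/mol of zero-point energy and thermal enthalpy. Class aside, over 14,077 computed steps in which one molecule becomes another, none larger than 26 non-hydrogen atoms, the corrections centre on a median of 0.0 kcal/mol, with four in five between -1.7 kcal/mol and +2.8 kcal/mol; for a step whose class is not counted, that gives: the electronic reaction energy as it stands, margin 2.8 kcal/mol. In this class by itself 97 steps are counted: a median correction of +1.8 kcal/mol, with four in five from +1.0 kcal/mol to +2.4 kcal/mol; this step lies inside that range. On a further step of the class the estimate of the reaction energy in free energy is its electronic reaction energy plus 1.8 kcal/mol, give or take 0.8 kcal/mol (how far that range reaches from its median); a margin here is on the correction alone, not on the reaction energy's own accuracy. On this step the coarser rule adds nothing: -9.1 kcal/mol against -7.2 kcal/mol computed, 1.9 kcal/mol apart, inside the coarser rule's margin of 2.8 kcal/mol. With the class's median instead, -9.1 kcal/mol plus 1.8 kcal/mol makes -7.3 kcal/mol, 0.1 kcal/mol away from the computed -7.2 kcal/mol, inside the class's margin of 0.8 kcal/mol; the nearer estimate is the class's. This step's electronic reaction energy is better taken from ωB97M-V/def2-TZVP, which on the same geometries gives -17.3 kcal/mol.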